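`CC(C)(C)[CH:3]=[N+:9]=[N-:1].N#C[C:4]#[C:8]C#N`

Student: How far does the barrier of this cycloaddition differ from one level of theory to another?

Tutor: Start with the bonds. Two new bonds are made: C3-C4 forms and N1-C8 forms. No bond is broken outright. In `CC(C)(C)[CH:3]=[N+:9]=[N-:1]` the carbon C3 carries the tert-butyl group and a hydrogen, and it is joined through N9 to the terminal nitrogen N1. In `N#C[C:4]#[C:8]C#N` the two alkyne carbons C4 and C8 each carry a cyano group. When both ends of the three-atom unit attach to the alkyne, the product `CC(C)(C)[C@H:3]1[N:9]=[N:1][C:8](C#N)=[C:4]1C#N` results. As drawn, C3-N9 drops to a single bond, and the triple bond C4-C8 becomes a double bond. At the saddle point the reacting atoms form a ring of five atoms, namely C3, N9, N1, C8 and C4.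

The saddle point and the minima on both sides were optimised at B3LYP-D3(BJ)/def2-SVP in the gas phase, and every other level is a single point on those geometries. What does each of the other levels do to the barrier, and how high is the barrier at each? One convention is needed for the energies: unless something else is named, an energy here is an electronic energy at B3LYP-D3(BJ)/def2-SVP in the gas phase, and a barrier is counted from the separated molecules.

Take the shifts one level after another. Going from B3LYP-D3(BJ)/def2-SVP to B3LYP/6-31G(d)//B3LYP-D3(BJ)/def2-SVP, in electronic energy in the gas phase, raises the barrier, counted from the separated molecules, by 6.7 kcal/mol. Next, going from B3LYP-D3(BJ)/def2-SVP to M06-2X/def2-TZVP//B3LYP-D3(BJ)/def2-SVP, in electronic energy in the gas phase, raises the barrier, counted from the separated molecules, by 3.4 kcal/mol. Finally, going from B3LYP-D3(BJ)/def2-SVP to PBE0-D3(BJ)/def2-TZVP//B3LYP-D3(BJ)/def2-SVP, in electronic energy in the gas phase, moves the barrier, counted from the separated molecules, by 0.2 kcal/mol, which counts as about the same.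

Now the barriers themselves, in the same order of levels. At the geometry's own level the addition has a barrier in electronic energy above the separated molecules at B3LYP-D3(BJ)/def2-SVP in the gas phase that comes to 1.8 kcal/mol. The first single point yields a barrier in electronic energy above the separated molecules at B3LYP/6-31G(d)//B3LYP-D3(BJ)/def2-SVP in the gas phase that comes to 8.5 kcal/mol. The next one comes out as a barrier in electronic energy above the separated molecules at M06-2X/def2-TZVP//B3LYP-D3(BJ)/def2-SVP in the gas phase that comes to 5.2 kcal/mol. For the remaining level the calculation finds a barrier in electronic energy above the separated molecules at PBE0-D3(BJ)/def2-TZVP//B3LYP-D3(BJ)/def2-SVP in the gas phase that comes to 1.6 kcal/mol.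

What of the energy of the ring closure as a whole? For the geometry's own level the result is a -54.5 kcal/mol reaction energy in electronic energy between the separate, relaxed molecules of the two sides at B3LYP-D3(BJ)/def2-SVP in the gas phase. Then comes a -49.2 kcal/mol reaction energy in electronic energy between the separate, relaxed molecules of the two sides at B3LYP/6-31G(d)//B3LYP-D3(BJ)/def2-SVP in the gas phase. After it stands a -55.6 kcal/mol reaction energy in electronic energy between the separate, relaxed molecules of the two sides at M06-2X/def2-TZVP//B3LYP-D3(BJ)/def2-SVP in the gas phase. The series ends with a -61.3 kcal/mol reaction energy in electronic energy between the separate, relaxed molecules of the two sides at PBE0-D3(BJ)/def2-TZVP//B3LYP-D3(BJ)/def2-SVP in the gas phase.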